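Which way round do these two molecules join, and what does each way come to?

Begin with what the drawing shows. In `CC(=O)/[CH:7]=[N+:5](/C)[O-:1]` an acetyl group sits on C7 and a methyl group sits on N5, which carries the formal positive charge. O1 is bonded to N5 and carries the formal negative charge. In `C1COC(C[C:2]#[CH:6])O1` a triple bond joins C2 and C6. C6 at the end of the chain bears a hydrogen, while C2 bears a methylene arm leading to a five-membered ring with two oxygens.

C7 and O1 are the two ends that can reach the triple bond, and either end can meet either carbon, so two products can be drawn. Here is the first of them, on the path named substituted carbon at oxygen: `CC(=O)/[CH:7]=[N+:5](/C)[O-:1].C1COC(C[C:2]#[CH:6])O1>>CC(=O)[C@H:7]1[N:5](C)[O:1][C:2](CC2OCCO2)=[CH:6]1`. On this path C7-C6 forms and O1-C2 forms. On the path named substituted carbon at carbon the pairs are swapped: C7-C2 forms and O1-C6 forms, and the product is `CC(=O)[C@@H:7]1[C:2](CC2OCCO2)=[CH:6][O:1][N:5]1C`. On both paths C7-N5 drops to a single bond and C2-C6 drops to a double bond.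

What could one say from these structures alone? The forecaster reasoned that the acetyl group would pull electron density out of the first molecule. It reasoned that the accepting orbital would be concentrated on C7. It thought that the donating orbital of the alkyne would sit mostly on C6. The forecaster expected that the C7-C6 pairing would be the strongest one. It argued that bringing C7 toward C2 would force the methylene arm close to the acetyl group. The forecaster expected that the substituted carbon at oxygen path would have the lower barrier, and it guessed a figure for the gap.

For all that comes next, unless the sentence names something else, read every energy as electronic energy at ωB97M-V/def2-TZVP on geometries from B3LYP-D3(BJ)/def2-SVP in the gas phase and every barrier as measured from the separated molecules. On the two barriers, the blind forecast that the substituted carbon at oxygen path would have the lower barrier holds: the barrier in electronic energy above the separated molecules at ωB97M-V/def2-TZVP//B3LYP-D3(BJ)/def2-SVP in the gas phase on the substituted carbon at oxygen path, 10.2 kcal/mol, is lower than that on the substituted carbon at carbon path, 11.3 kcal/mol. The blind forecast of 2.5 kcal/mol for the gap by which the substituted carbon at oxygen path would lie below the other, both barriers taken in electronic energy above the separated molecules at ωB97M-V/def2-TZVP//B3LYP-D3(BJ)/def2-SVP in the gas phase, came out 1.4 kcal/mol too large, which counts as a hit.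

In the calculation, the barrier in electronic energy above the separated molecules at ωB97M-V/def2-TZVP//B3LYP-D3(BJ)/def2-SVP in the gas phase of the substituted carbon at carbon path lies 1.1 kcal/mol above that of the substituted carbon at oxygen path. With that gap, the substituted carbon at oxygen path is favoured over the substituted carbon at carbon path, of the paths computed.

What about the products? The reaction energy in electronic energy between the separate, relaxed molecules of the two sides at ωB97M-V/def2-TZVP//B3LYP-D3(BJ)/def2-SVP in the gas phase on the substituted carbon at oxygen path, -52.5 kcal/mol, is lower than that on the substituted carbon at carbon path, -51.2 kcal/mol.

Now the transition states, with a ring of five reacting atoms on each path. For the bonds there, by bond order is meant the Wiberg bond order in the IAO basis, at B3LYP-D3(BJ)/def2-SVP. The transition state is early in both paths. Take the new bonds one path at a time: C7-C6 stands at 36% of its change in bond order at the transition state of the substituted carbon at oxygen path, and O1-C2 stands at 29% of its change in bond order. The rival path has its own pair: C7-C2 stands at 31% of its change in bond order at the transition state of the substituted carbon at carbon path, and O1-C6 stands at 35% of its change in bond order. At the transition state of the substituted carbon at carbon path, O1-C6 and C7-C2 are about equally far along.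

Set the two paths side by side, and the mean share of their change in bond order that the two forming bonds have made at the transition state of the substituted carbon at oxygen path, 32%, and that at the transition state of the substituted carbon at carbon path, 33%, are about the same. And the balance between the new bonds? The synchronicity at the transition state of the substituted carbon at carbon path, 0.95, is larger than that at the transition state of the substituted carbon at oxygen path, 0.88.

Finally, beside the gap stands one comparison from the calculation that supplied the geometries: the barrier in electronic energy above the separated molecules at B3LYP-D3(BJ)/def2-SVP in the gas phase on the substituted carbon at oxygen path, 5.6 kcal/mol, and that on the substituted carbon at carbon path, 5.6 kcal/mol, are about the same.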